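What stands on the atoms that react? In `CC(=O)[N-:9]/[N+:3](C)=[N:4]/C` three nitrogens form a chain, N4, N3, N9. N4 carries a methyl group and is drawn double-bonded to N3. N3 carries the second methyl group and the formal positive charge. N9 carries the formal negative charge and an acetyl group. In `CC(=O)O[CH:1]=[CH2:7]` the carbon-carbon double bond joins C1 to C7: C1 carries one hydrogen and the acetoxy group, bound through its oxygen, and C7 is a methylene end.

Which end of the chain meets which carbon? The reaction as drawn is `CC(=O)[N-:9]/[N+:3](C)=[N:4]/C.CC(=O)O[CH:1]=[CH2:7]>>CC(=O)O[C@H:1]1[N:4](C)[N:3](C)[N:9](C(C)=O)[CH2:7]1`. N4, the end with the methyl group, bonds to C1, the carbon with the acetoxy group. N9, the end with the acetyl group, bonds to C7. Two bonds form in the same step: N4-C1 and N9-C7.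

What becomes of the two double bonds? N4-N3 drops to a single bond, and C1-C7 drops to a single bond. The formal charges on N3 and N9 are gone from the product as drawn: each of the three nitrogens there has three neighbours, all bound by single bonds.

What does the product look like? `CC(=O)O[C@@H:1]1[CH2:7][N:9](C(C)=O)[N:3](C)[N:4]1C` is a saturated ring of five atoms, three nitrogens and two carbons, read round as C1, N4, N3, N9, C7. The acetoxy group on C1 and the acetyl group on N9 come through intact, and C1 is now a stereocentre bearing hydrogen, the acetoxy oxygen, N4 and C7.

How high is the saddle point of this step?

Each number in a solvent rests on single points at the gas-phase geometries, in electronic energy at B3LYP-D3(BJ)/def2-SVP, and is set against the gas phase; the barrier is counted from the complex of the two partners; up to 0.5 kcal/mol counts as about the same. The calculation finds for this step a barrier of 18.2 kcal/mol in the gas phase. That saddle point is the endo one of the step that closes N4-C1 and N9-C7.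

With the conductor-like model, acetonitrile raises the barrier by 0.6 kcal/mol; toluene raises it by 0.4 kcal/mol: the second counts as about the same as in the gas phase.

With SMD, acetonitrile lowers the barrier by 0.5 kcal/mol; toluene lowers it by 0.9 kcal/mol: the first counts as about the same as in the gas phase.

The two continuum models part most for toluene: SMD gives a barrier 1.3 kcal/mol lower than the conductor-like model.

What happens to the charges of the reacting atoms on the way to the saddle point?

The charges are IAO charges. The labelled atoms are, as drawn, N9, N3 and N4 of the nitrogen chain and C1 and C7 of the carbon-carbon double bond; N4-C1 and N9-C7 form at them, while N4-N3 and C1-C7 each drop to a single bond. At the transition state the labelled atoms bear 0.34 e less charge, signs aside, than at the reactant end of the path. Of every 100 steps computed alike whose labelled atoms bear over 0.10 e less charge, signs aside, at the transition state, acetonitrile in the conductor-like model lowers the barrier in 31, leaves it about the same in 35 and raises it in 34: this step is one of the 34 with the higher barrier; in SMD acetonitrile leaves this step's barrier about the same.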